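The reaction as drawn is `C/[N+:9]([CH2-:3])=[CH:7]/[C:4](C)=O.CS[C:1]#[CH:5]>>CS[C:1]1=[CH:5][CH2:3][N:9](C)[C@@H:7]1[C:4](C)=O`. In `C/[N+:9]([CH2-:3])=[CH:7]/[C:4](C)=O` the nitrogen N9 carries a methyl group and links two carbons: C3, a bare methylene end, and C7, which bears an acetyl group through its carbonyl carbon C4. In the other molecule, `[CH:5]#[C:1]SC`, C1 carries a methylthio group and C5 is the terminal carbon of the triple bond. Two bonds form, C7-C1 and C3-C5, and the product is `CSC1=CCN(C)[C@@H]1C(C)=O`.

What is changed? The second member, `[CH2-:3]/[N+:9](C)=[CH:7]\CC`, has an ethyl group on C7 in place of the acetyl group. The alkyne stays as it is. The varied group stands on an atom that gains a bond.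

What would this swap do to the barrier? The forecaster reasoned that the sulfur lone pair would raise the occupied frontier level of the alkyne. The forecaster expected the acetyl carbonyl to lower the empty frontier level of the molecule that carries it by conjugation. The ethyl group should offer no such conjugation and should leave a poorer frontier gap. The forecaster thought that the acetyl group would also stabilize the free reactant but that this would leave its advantage in place. The forecaster expected the acetyl member to have the lower barrier and put a figure on the gap.

Here the level is ωB97M-V/def2-TZVP//B3LYP-D3(BJ)/def2-SVP in the gas phase, energies are told in electronic energy and a barrier is measured from the separated molecules, save where something else is named. As to the order of the two members, the blind forecast that the acetyl member would have the lower barrier does not hold: the barrier in electronic energy above the separated molecules at ωB97M-V/def2-TZVP//B3LYP-D3(BJ)/def2-SVP in the gas phase for the ethyl member, -2.5 kcal/mol, is lower than that for the acetyl member, 3.1 kcal/mol. The blind forecast of 2.0 kcal/mol for the gap by which the acetyl member would lie below the other, both barriers taken in electronic energy above the separated molecules at ωB97M-V/def2-TZVP//B3LYP-D3(BJ)/def2-SVP in the gas phase, came out 7.6 kcal/mol too large. In the calculation, the barrier in electronic energy above the separated molecules at ωB97M-V/def2-TZVP//B3LYP-D3(BJ)/def2-SVP in the gas phase of the ethyl member lies 5.6 kcal/mol below that of the acetyl member.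

What do the two transition states look like? The charges are IAO charges and the bond orders are of Wiberg's kind, in the IAO basis, at B3LYP-D3(BJ)/def2-SVP. The transition state is early in both members. The group sits on C7, and the bond forming there is C7-C1. How do the members compare at that bond? The two members are about the same in the C7-C1 distance and the charge on C5, all at the transition state.

The other new bond, C3-C5, forms at the methylene end, two bonds away from C7. For this bond the calculation has a contrast: C3-C5 at the transition state of the acetyl member, 2.26 Å, is shorter than that bond at the transition state of the ethyl member, 2.50 Å.

How do the two forming bonds compare inside each member? For the acetyl member, C3-C5 at the transition state of the acetyl member, 2.26 Å, is shorter than C7-C1, 2.63 Å. For the ethyl member, C7-C1 at the transition state of the ethyl member, 2.62 Å, is longer than C3-C5, 2.50 Å. At the transition state of the ethyl member, C3-C5 and C7-C1 are about equally far along.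

What charge sits on the two carbons of the varied molecule that take the new bonds? At C7, the charge on C7 at the transition state of the acetyl member, -0.20 e, is more negative than that at the transition state of the ethyl member, -0.14 e. At the methylene end, the charge on C3 at the transition state of the ethyl member, -0.32 e, is more negative than that at the transition state of the acetyl member, -0.20 e.

Where does the step end? On the product side, the reaction energy in electronic energy between the separate, relaxed molecules of the two sides at ωB97M-V/def2-TZVP//B3LYP-D3(BJ)/def2-SVP in the gas phase for the acetyl member, -73.0 kcal/mol, is higher than that for the ethyl member, -89.0 kcal/mol.

The functional that made the geometries gives its own pair of barriers: the barrier in electronic energy above the separated molecules at B3LYP-D3(BJ)/def2-SVP in the gas phase for the acetyl member, -1.2 kcal/mol, is higher than that for the ethyl member, -5.8 kcal/mol.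

Does the C3-C5 distance at the transition state go along with the barrier here?

In this pair the lower barrier in electronic energy above the separated molecules at ωB97M-V/def2-TZVP//B3LYP-D3(BJ)/def2-SVP in the gas phase goes with the longer C3-C5 distance at the transition state.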